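`[BH3-:7][NH3+:8].CC(C)/[CH:9]=[N:1]/C`

What does it take to make H8-N1 and H7-C9 and to break H8-N8 and B7-H7 in `[BH3-:7][NH3+:8].CC(C)/[CH:9]=[N:1]/C>>[BH2:7][NH2:8].CC(C)[CH2:9][NH:1]C`?

The step drawn here, read from left to right, is a transfer of two hydrogens from an amine borane to an imine.

Take it one molecule at a time, beginning with the amine borane, `[BH3-:7][NH3+:8]`. Its boron atom B7 and its nitrogen atom N8 are joined to each other. B7 bears three hydrogens and a formal negative charge, and N8 bears three hydrogens and a formal positive charge. Of those six hydrogens, two travel: H7 on B7 and H8 on N8. The other four stay where they are, two on each atom.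

Now the imine, `C/[N:1]=[CH:9]/C(C)C`. Its double bond joins the carbon C9 to the nitrogen N1. C9 bears one hydrogen and an isopropyl group, and N1 bears a methyl group and no hydrogen at all.

Next, follow the labels across the arrow. H8 starts on N8 and ends on N1, so the H8-N8 bond breaks and the H8-N1 bond forms. H7 starts on B7 and ends on C9, so the B7-H7 bond breaks and the H7-C9 bond forms. C9-N1 drops to a single bond, and the isopropyl group and the methyl group keep their places on C9 and N1. B7-N8 is drawn as a single bond on both sides of the arrow.

On the right, C9 bears two hydrogens, and N1 bears the former H8 beside its methyl group. B7 and N8 each bear two hydrogens, and neither carries a formal charge.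

Geometries from B3LYP-D3(BJ)/def2-SVP; on them electronic energies in the gas phase, barriers from the separated molecules. Between B3LYP-D3(BJ)/def2-SVP and B3LYP-D3(BJ)/def2-TZVP this step's barrier moves by +4.3 kcal/mol: from 4.7 kcal/mol to 9.0 kcal/mol. Its class, 44 steps computed alike, has a median of +4.4 kcal/mol for that change, with eight of ten from +4.1 kcal/mol to +5.1 kcal/mol: this step lies inside that span. A next step of this class computed alike: its barrier at B3LYP-D3(BJ)/def2-SVP plus the class's median, give or take 0.7 kcal/mol, is what to expect at B3LYP-D3(BJ)/def2-TZVP: it held in eight of ten or more of these steps. This step's own sum, 9.1 kcal/mol, misses its barrier at B3LYP-D3(BJ)/def2-TZVP by 0.1 kcal/mol: within the allowance.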